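`C/[N:9]=[C:2](N)/[C:7](C)=[CH:6]\C`

One bond has to be made here, C6-N9, and nothing is cut outright. In the open-chain starting material `C/[N:9]=[C:2](N)/[C:7](C)=[CH:6]\C`, the imine nitrogen N9 carries a methyl group and is doubly bonded to C2, which also holds the amino group. C2 is joined by a single bond to C7, and C7 is doubly bonded to C6, the alkene end that carries a methyl group and a hydrogen. N9 and C6 are thus the two ends of a chain of four atoms. When C6-N9 forms, the chain becomes the four-membered ring of `C[N:9]1[C:2](N)=[C:7](C)[C@H:6]1C`. The other three bonds of the chain have to shift along with it. C7-C6 drops to a single bond. C2-C7 rises to a double bond. C2-N9 drops to a single bond. At the saddle point the reacting atoms N9, C2, C7 and C6 form a ring of four atoms.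

For somebody who only wants to know whether this ring closure is within reach, two questions remain. How high is the barrier? And how much does the answer depend on the level chosen for the energy? The saddle point and the minima on both sides of it were optimised at B3LYP-D3(BJ)/def2-SVP, and the other levels are single points on those geometries.

A word on conventions is needed before any energy: what follows is electronic energy at B3LYP-D3(BJ)/def2-SVP in the gas phase wherever nothing else is named, with each barrier counted from the minimum at the reactant end of the path.

For the climb to the ring closure the calculation gives a barrier of 46.5 kcal/mol in electronic energy above the minimum at the reactant end of the path at B3LYP-D3(BJ)/def2-SVP in the gas phase. Turning to the second level, the calculation gives a barrier of 49.9 kcal/mol in electronic energy above the minimum at the reactant end of the path at M06-2X/def2-TZVP//B3LYP-D3(BJ)/def2-SVP in the gas phase. With the third level the calculation gives a barrier of 48.1 kcal/mol in electronic energy above the minimum at the reactant end of the path at ωB97M-V/def2-TZVP//B3LYP-D3(BJ)/def2-SVP in the gas phase.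

What does the closed ring cost against the open chain? The calculation gives a reaction energy in electronic energy between the minima at the two ends of the path at B3LYP-D3(BJ)/def2-SVP in the gas phase that comes to 19.1 kcal/mol. The second level gives a reaction energy in electronic energy between the minima at the two ends of the path at M06-2X/def2-TZVP//B3LYP-D3(BJ)/def2-SVP in the gas phase that comes to 18.6 kcal/mol. The third level gives a reaction energy in electronic energy between the minima at the two ends of the path at ωB97M-V/def2-TZVP//B3LYP-D3(BJ)/def2-SVP in the gas phase that comes to 18.0 kcal/mol.

That leaves the movement of the barrier against the level of the geometries, taken in the same order. According to the calculation, going from B3LYP-D3(BJ)/def2-SVP to M06-2X/def2-TZVP//B3LYP-D3(BJ)/def2-SVP, in electronic energy in the gas phase, raises the barrier, counted from the minimum at the reactant end of the path, by 3.3 kcal/mol. Likewise, going from B3LYP-D3(BJ)/def2-SVP to ωB97M-V/def2-TZVP//B3LYP-D3(BJ)/def2-SVP, in electronic energy in the gas phase, raises the barrier, counted from the minimum at the reactant end of the path, by 1.6 kcal/mol.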